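`C[c:4]1[c:2](O)o[cH:5][c:6]1N`

The single change between the two structures is the group on C6. In the amino member, `C[c:4]1[c:2](O)o[cH:5][c:6]1N`, C6 bears an amino group; in the hydrogen member, `C[c:4]1[c:2](O)o[cH:5][cH:6]1`, the same carbon bears a hydrogen atom. The ring oxygen, the hydroxyl group on C2 and the methyl group on C4 stand in both. The step itself is drawn alike in both cases, for the amino member as `C[c:4]1[c:2](O)o[cH:5][c:6]1N>>C[C:4]1=[C:6](N)[CH:5]2O[C:2]21O`. A new bond, C2-C5, forms across the furan ring and gives the bicyclic product, `CC1=C(N)C2OC12O` or `CC1=CC2OC12O`.

Where does the varied group sit relative to the reacting atoms? C6 takes no part in the bond that forms. It is joined directly to C5, which is one end of that bond, and to C4, which is the neighbour of the other end, C2. The varied position is thus next to a reacting atom and inside the ring whose bonding is redrawn.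

Several questions are open at this point. How high is the barrier in each member, and what does the amino group do to it? Where along the path does each transition state lie? Does the charge at the two ends of the new bond respond to the change? Where does the step end in energy?

A convention comes ahead of the energies: barriers are counted from the minimum at the reactant end of the path; unless something else is named they are given in electronic energy, in the gas phase, at ωB97M-V/def2-TZVP//B3LYP-D3(BJ)/def2-SVP. On the barrier the calculation finds that from the hydrogen member to the amino member the barrier in electronic energy above the minimum at the reactant end of the path at ωB97M-V/def2-TZVP//B3LYP-D3(BJ)/def2-SVP in the gas phase goes down by 12.8 kcal/mol, from 91.1 kcal/mol to 78.3 kcal/mol.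

The transition states come next, and for them bond orders are Wiberg bond orders in the IAO basis and charges are IAO charges, at B3LYP-D3(BJ)/def2-SVP. As to position along the path, the transition state is central in both members. For the two carbons that become bonded, the two members are about the same in the charge on C2 and the charge on C5, all at the transition state.

The far end of the step remains, and there the reaction energy in electronic energy between the minima at the two ends of the path at ωB97M-V/def2-TZVP//B3LYP-D3(BJ)/def2-SVP in the gas phase for the amino member, 56.1 kcal/mol, is lower than that for the hydrogen member, 61.3 kcal/mol.

The barriers can also be read at the level of the geometries themselves. The optimised structures of the amino member yield a barrier for the amino member of 80.6 kcal/mol in electronic energy above the minimum at the reactant end of the path at B3LYP-D3(BJ)/def2-SVP in the gas phase. The hydrogen member has a barrier for the hydrogen member of 94.0 kcal/mol in electronic energy above the minimum at the reactant end of the path at B3LYP-D3(BJ)/def2-SVP in the gas phase.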